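`CO[C:3]1=[CH:5][C:1](=O)[C@H:7]1C(F)F>>CO/[C:3]([CH:5]=[C:1]=O)=[CH:7]/C(F)F`

`CO[C:3]1=[CH:5][C:1](=O)[C@@H:7]1CC#N>>CO/[C:3]([CH:5]=[C:1]=O)=[CH:7]/CC#N`

Read from left to right, both reactions drawn here are of one class: each is an electrocyclic ring opening of a cyclobutenone to a vinylketene.

The two drawings differ at a single spot: the difluoromethyl member carries a difluoromethyl group on C7, and the cyanomethyl member carries a cyanomethyl group there. The difluoromethyl group is one carbon with two fluorines and a hydrogen; the cyanomethyl group is a methylene with a cyano group on it. The ring and its other substituents are drawn alike in both.

Each starting material is a cyclobutenone: a four-membered carbon ring holding a ketone and a ring double bond. C1 is the carbonyl carbon, bonded to C5 and C7. C3 bears a methoxy group and is double-bonded to C5, which bears a hydrogen. C7 is the saturated ring carbon, joined to C1 and C3, and it bears a hydrogen beside the changed group.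

In both reactions C1-C7 breaks and the ring opens. C1-C5 rises to a double bond, C3-C7 rises to a double bond, and C5-C3 drops to a single bond. No bond forms between atoms that start out unbonded. The changed group sits directly on a reacting atom: C7 loses its bond to C1 and ends up double-bonded to C3.

Each product is an open-chain vinylketene. C1 keeps its oxygen and forms the ketene end with C5, C3 keeps the methoxy group, and C7 keeps its hydrogen and the changed group.

Two barriers that lie 1.0 kcal/mol or less apart count as too close to call; each structure is the one optimised at B3LYP-D3(BJ)/def2-SVP, whatever the level of its energy; every barrier below is an electronic energy in the gas phase; a barrier means, for both members, the height above the reactant at its lowest located minimum.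

At B3LYP-D3(BJ)/def2-SVP the calculation gives 23.1 kcal/mol for the difluoromethyl member and 27.2 kcal/mol for the cyanomethyl member, a gap of 4.1 kcal/mol with the difluoromethyl member as the lower.

At ωB97M-V/def2-TZVP one finds a barrier of 25.5 kcal/mol for the difluoromethyl member and of 30.3 kcal/mol for the cyanomethyl member: the two lie 4.8 kcal/mol apart, and the difluoromethyl member has the lower barrier.

With the change of level the difluoromethyl member's barrier moves by +2.4 kcal/mol and the cyanomethyl member's by +3.1 kcal/mol; the gap, the cyanomethyl member's barrier less the difluoromethyl member's, goes from +4.1 kcal/mol to +4.8 kcal/mol: a move of 0.7 kcal/mol.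

Among 350 counted pairs that 307 reactions of the class form, the same change of level moves a barrier by 3.1 kcal/mol in the median and a pair's gap by 0.5 kcal/mol, sizes without sign; eight of ten gaps move by 0.9 kcal/mol or less; of the 237 pairs whose gap is called at B3LYP-D3(BJ)/def2-SVP, the order at ωB97M-V/def2-TZVP is the same in 192, the reverse in none and too close to call in 45; the count takes in this pair too.

As for a further pair of this class, the gap at ωB97M-V/def2-TZVP is estimated as the gap at B3LYP-D3(BJ)/def2-SVP, plus or minus 0.9 kcal/mol in eight cases of ten; a barrier by itself moves by 3.1 kcal/mol in the median, at least twice as far as a gap (0.5 kcal/mol); the 0.9 kcal/mol comes from the spread of the gaps' moves and says nothing of the error of either level.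

The gap of this pair moves by 0.7 kcal/mol, which lies within the 0.9 kcal/mol that covers eight cases of ten; the pair's order holds: the difluoromethyl member has the lower barrier at B3LYP-D3(BJ)/def2-SVP and at ωB97M-V/def2-TZVP.

How often such an estimate holds was counted on some computed cases of the class; for further cases it may hold less often.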